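`O/N=[C:4](/[CH3:9])[CH2:2][OH:8]`

Six atoms make up the ring in which the bonds change at the saddle point: H9, C9, C4, C2, O8 and H8. What has to happen inside it? The reactant `[CH3:9]/[C:4]([CH2:2][OH:8])=N/O` carries a methyl group and a hydroxymethyl group on the same carbon, C4. In `O/N=[C:4](/[CH3:9])[CH2:2][OH:8]>>ON=[C:4]=[CH2:9].[O:8]=[CH2:2].[H][H]` the bonds C9-H9 and O8-H8 break, and the bond C4-C2 breaks as well. The two freed hydrogen atoms join, so the bond H9-H8 forms. The bond C9-C4 rises to a double bond and the bond C2-O8 rises to a double bond. Three fragments leave the ring: `C=C=NO`, `C=O` and `[H][H]`.

Three bonds are given up in a single step. How high is the saddle point, then, and how much does the answer depend on the level that is asked? Before any energy can be read, its convention has to be known: barriers are counted from the minimum at the reactant end of the path; unless something else is named they are given in electronic energy, in the gas phase, at B3LYP-D3(BJ)/def2-SVP.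

With that settled, the calculation gives a barrier of 99.4 kcal/mol in electronic energy above the minimum at the reactant end of the path at B3LYP-D3(BJ)/def2-SVP in the gas phase. What lies on the other side of the climb? The calculation gives a 65.8 kcal/mol reaction energy in electronic energy between the minima at the two ends of the path at B3LYP-D3(BJ)/def2-SVP in the gas phase.

Now the sceptic's real question: what happens to the number when the dispersion term is left away and everything else is kept? The calculation gives a barrier of 100.5 kcal/mol in electronic energy above the minimum at the reactant end of the path at B3LYP/def2-SVP//B3LYP-D3(BJ)/def2-SVP in the gas phase. As the calculation has it, going from B3LYP-D3(BJ)/def2-SVP to B3LYP/def2-SVP//B3LYP-D3(BJ)/def2-SVP, in electronic energy in the gas phase, raises the barrier, counted from the minimum at the reactant end of the path, by 1.1 kcal/mol.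

Next in line is a level with another name and another basis set. The calculation gives a barrier of 109.3 kcal/mol in electronic energy above the minimum at the reactant end of the path at M06-2X/def2-TZVP//B3LYP-D3(BJ)/def2-SVP in the gas phase, and beside it stands a 69.3 kcal/mol reaction energy in electronic energy between the minima at the two ends of the path at M06-2X/def2-TZVP//B3LYP-D3(BJ)/def2-SVP in the gas phase. Against the geometry's own level, going from B3LYP-D3(BJ)/def2-SVP to M06-2X/def2-TZVP//B3LYP-D3(BJ)/def2-SVP, in electronic energy in the gas phase, raises the barrier, counted from the minimum at the reactant end of the path, by 9.9 kcal/mol.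

One level remains to be asked. The calculation gives a barrier of 110.0 kcal/mol in electronic energy above the minimum at the reactant end of the path at ωB97M-V/def2-TZVP//B3LYP-D3(BJ)/def2-SVP in the gas phase, along with a 69.1 kcal/mol reaction energy in electronic energy between the minima at the two ends of the path at ωB97M-V/def2-TZVP//B3LYP-D3(BJ)/def2-SVP in the gas phase. How large is the shift this time? By the calculation, going from B3LYP-D3(BJ)/def2-SVP to ωB97M-V/def2-TZVP//B3LYP-D3(BJ)/def2-SVP, in electronic energy in the gas phase, raises the barrier, counted from the minimum at the reactant end of the path, by 10.6 kcal/mol.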